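`CC(C)(C)[N+:2](=[CH2:1])[O-:6].CCO[C:5]#[CH:4]>>CCO[C:5]1=[CH:4][CH2:1][N:2](C(C)(C)C)[O:6]1`

`CC(C)(C)[N+:2](=[CH2:1])[O-:6].C1CC1[C:5]#[CH:4]>>CC(C)(C)[N:2]1[CH2:1][CH:4]=[C:5](C2CC2)[O:6]1`

One class holds both reactions shown: taken from left to right as drawn, either one is a 1,3-dipolar cycloaddition of a nitrone to an alkyne.

A single group separates the two reactions: the ethoxy member has an ethoxy group on C5, and the cyclopropyl member a cyclopropyl group on C5. On the left-hand side of each stand two molecules. One is the same nitrone in both, with the methylene carbon C1 double-bonded to N2, a tert-butyl group on N2, and O6 bound to N2; N2 bears the positive formal charge and O6 the negative one. The other is a terminal alkyne, in which C4 carries a hydrogen and is triple-bonded to C5. On the right-hand side of each stands one neutral molecule, a five-membered ring running O6, C5, C4, C1, N2 and back to O6. Two bonds form, C1-C4 and O6-C5, and no bond between two atoms on the left-hand side is gone. C1-N2 drops to a single bond, and C4-C5 is a double bond on the right-hand side. The changed group sits directly on an atom whose bonds change: on the left-hand side on the alkyne carbon C5, on the right-hand side on the ring carbon C5, which holds the new bond to O6 and the double bond to C4.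

Reactants and products keep the structures optimised at B3LYP-D3(BJ)/def2-SVP, at whichever level their energy is computed; only the level changes; the reaction energies stay electronic and in the gas phase; lower means more negative or less positive, and a lower member is named only where the two differ by more than 1.0 kcal/mol; either member's reaction energy is a difference between the separate, relaxed molecules of the two sides: right-hand side less left-hand side.

Taken at M06-2X/def2-TZVP, the reaction energy is -56.1 kcal/mol in the ethoxy member's case and -47.9 kcal/mol in the cyclopropyl member's: the ethoxy member is lower in reaction energy by 8.2 kcal/mol.

The ethoxy member has a reaction energy of -59.3 kcal/mol at ωB97M-V/def2-TZVP, the cyclopropyl member one of -50.6 kcal/mol: the ethoxy member is lower in reaction energy by 8.7 kcal/mol.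

The cyclopropyl member's reaction energy less the ethoxy member's equals the energy of an exchange on paper, in which the cyclopropyl member's reaction runs forwards and the ethoxy member's backwards.

From M06-2X/def2-TZVP to ωB97M-V/def2-TZVP, -3.2 kcal/mol is the shift of the ethoxy member's reaction energy and -2.7 kcal/mol that of the cyclopropyl member's; with its sign, the difference is +8.2 kcal/mol before and +8.7 kcal/mol after the change, 0.5 kcal/mol apart.

Within the class (474 counted pairs from 451 reactions), the median sizes are 2.8 kcal/mol for the shift of a reaction energy and 0.3 kcal/mol for the change of a difference; in eight pairs out of ten the change stays at 0.6 kcal/mol or less; of 319 pairs with a lower member at M06-2X/def2-TZVP, that member is still the lower at ωB97M-V/def2-TZVP in 298, the other one in none, and the call is too close in 21; the pairs counted for the class include this pair.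

On a further pair from this class, no correction is applied: the difference at M06-2X/def2-TZVP is taken over at ωB97M-V/def2-TZVP, and eight times out of ten that misses by 0.6 kcal/mol or less; in 298 of the 319 ranked pairs the lower member stays the same; one reaction energy alone shifts by 2.8 kcal/mol in the median, at least double the 0.3 kcal/mol of a difference; the counts compare one setting with the other and give no verdict on either level.

Held against that rule, this pair's difference changes by 0.5 kcal/mol, within the rule's 0.6 kcal/mol; the ranking is the same both times: the ethoxy member lies lower at M06-2X/def2-TZVP and at ωB97M-V/def2-TZVP.

How often such an estimate holds was counted on some computed cases of the class; for further cases it may hold less often.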